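The groups next to the metal come first, and the whole step is here: `[RhH2+:7]<-1<-2(<-[OH:6]C)(<-[CH2:5]=[CH:4]1CN(CC=C)Cc1c(C(=[O:3])c3ccc(Cl)cc3)c(sc1Br)N)<-[P:2](C)(c1ccccc1[P:1]2(C)C)C>>[RhH+:7]<-1(<-[P:2](c2ccccc2[P:1]1(C)C)(C)C)([C@H:4]([CH3:5])CN(CC=C)Cc1c(sc(N)c1C(=[O:3])c1ccc(Cl)cc1)Br)<-[OH:6]C`. In the starting complex Rh7 bears bis(dimethylphosphino)benzene and methanol. Beside those groups, Rh7 holds H7, a second hydrogen without a label, and the alkene C4-C5 side-on. The step is a hydride shift from a cationic rhodium dihydride to the end carbon of a bound alkene. The alkene belongs to an allyl arm on a tertiary amine, and that nitrogen also carries a free allyl arm and a methylene link to a thiophene. The thiophene bears bromine, an amino group and a ketone, whose oxygen is O3 and whose carbonyl carbon leads on to a chlorophenyl ring. A neural network potential named OrbMol v2 produced both energies and geometries. In the end drawing C4 is a stereocentre bonded to Rh7, C5 is a methyl group, and the unnamed hydrogen remains on the metal. C5-H7 forms while Rh7-H7 and Rh7-C5 turn into an agostic contact.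

The drawing leaves some questions open. Does the alkene need to turn before H7 can reach C5? Does H7 leave the metal entirely? What becomes of H6 on the methanol, and does it find O3? How tall is the barrier?

Take the turn first. The alkene starts lined up with the bond from Rh7 to H7, so no turn is in the barrier. At the start the angle C4-Rh7-H7 is about 105°, at the saddle point about 80°, at the end 70°.

Now the atoms around the moving hydrogen. At the saddle point Rh7-H7 is 1.63 Å; it is 1.58 Å at the start and 1.83 Å at the end. Rh7-C5 is 2.27 Å at the start, 2.24 Å in the transition structure and 2.31 Å at the end. At the end C5-H7 measures 1.19 Å. The saddle-point length of C5-H7 is left out, as the method fixes it less well. At the end H7 and C5 are held by Rh7 in an agostic contact that is not drawn.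

The carbon frame and the chelate take part as well. C4-C5 moves from 1.37 Å at the start to 1.42 Å in the transition state and to 1.49 Å at the end. Rh7-C4 moves from 2.15 Å at the transition state to 2.07 Å at the end. At the transition state Rh7-P2 measures 2.31 Å; it is 2.36 Å at the start and 2.22 Å at the end, and Rh7-P1 is 2.25 Å at the start, 2.30 Å at the saddle point and 2.34 Å at the end.

Then the methanol question. H6···O3 moves from 6.5 Å at the start to 6.2 Å at the saddle point and to 1.8 Å at the end.

Last come the energies. OrbMol v2 approximates ωB97M-V/def2-TZVPD; a small network taught at that level on like steps corrected the electronic energies. The complex bears one positive charge in all, and the counterion was left out. Gas-phase electronic energy is meant, measured from the first minimum. The step takes a climb of 4.7 kcal/mol to the saddle point. The path was traced from one starting conformer. The end lies 6.9 kcal/mol below the start, and the profile carries a return barrier of 11.6 kcal/mol. Forms with the ligands rearranged were not computed. Zero-point energy is left out of the electronic energies, and a hydrogen moves in this step.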